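Today, start with the ring of four reacting atoms at the saddle point of this step, `CC(C)[N:7]([CH:3]=[O:8])[CH3:4]>>CC(C)/[N:7]=[CH:3]/[O:8][CH3:4]`: C3, N7, C4 and O8. What changes inside that ring? Read the two sides of the arrow. C4 is a methyl carbon on N7 on the left and a methyl carbon on O8 on the right, so C4-O8 forms and N7-C4 breaks. Meanwhile N7-C3 rises to a double bond and C3-O8 drops to a single bond. The isopropyl group stays on N7 on both sides, and C3 keeps its hydrogen.

Where do the geometries come from? The saddle point and the minima on both sides were optimised at B3LYP-D3(BJ)/def2-SVP in the gas phase. That is the geometry's own level. Every other level you meet below is a single point on those same structures.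

That leaves you two questions. How high is the barrier for this shift of a methyl group? And how far does that number differ from one level to another? For everything below, energies are given in electronic energy at B3LYP-D3(BJ)/def2-SVP in the gas phase, unless something else is named, and a barrier is counted from the minimum at the reactant end of the path.

Take the shifts before the barriers. Start with the level whose name keeps the basis set: going from B3LYP-D3(BJ)/def2-SVP to B3LYP/def2-SVP//B3LYP-D3(BJ)/def2-SVP, in electronic energy in the gas phase, moves the barrier, counted from the minimum at the reactant end of the path, by 0.7 kcal/mol, which counts as about the same. Now take the level whose name differs in both parts: going from B3LYP-D3(BJ)/def2-SVP to ωB97M-V/def2-TZVP//B3LYP-D3(BJ)/def2-SVP, in electronic energy in the gas phase, raises the barrier, counted from the minimum at the reactant end of the path, by 1.4 kcal/mol.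

And the barriers themselves? In the same order of levels, the barrier in electronic energy above the minimum at the reactant end of the path in the gas phase, always with the saddle point and the minima on both sides as optimised at B3LYP-D3(BJ)/def2-SVP, comes to 73.9 kcal/mol at B3LYP-D3(BJ)/def2-SVP, 73.2 kcal/mol at B3LYP/def2-SVP and 75.3 kcal/mol at ωB97M-V/def2-TZVP.

What about the two ends of the path? The calculation finds an 18.4 kcal/mol reaction energy in electronic energy between the minima at the two ends of the path at B3LYP-D3(BJ)/def2-SVP in the gas phase. The next level in your order brings a 16.6 kcal/mol reaction energy in electronic energy between the minima at the two ends of the path at B3LYP/def2-SVP//B3LYP-D3(BJ)/def2-SVP in the gas phase. The last one brings a 16.3 kcal/mol reaction energy in electronic energy between the minima at the two ends of the path at ωB97M-V/def2-TZVP//B3LYP-D3(BJ)/def2-SVP in the gas phase.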